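`Cl[C:5]#[N+:8][O-:1].CCN(C)[C:7]#[N:9]`

Chlorine sits directly on C5 and an amine nitrogen directly on C7 in `Cl[C:5]#[N+:8][O-:1].CCN(C)[C:7]#[N:9]>>CCN(C)[c:7]1[o:1][n:8][c:5](Cl)[n:9]1`. On the left, C5 is triple-bonded to N8, which carries a formal plus charge and is joined to O1, the oxygen with the formal minus charge: a nitrile oxide with chlorine on its carbon. O1 bears nothing beyond N8. The other molecule is a cyanamide: C7 is triple-bonded to N9, and the amine nitrogen on C7 bears one ethyl and one methyl group. N9 is the bare end of the cyano group and bears no substituent.

The two ends of the nitrile oxide meet the two ends of the cyano group. C5-N9 forms between the chlorine-bearing carbon and the bare nitrogen, and O1-C7 forms between the oxygen and the amine-bearing carbon. C5-N8 drops to a double bond, N9-C7 drops to a double bond, and the formal charges on N8 and O1 are gone. What is new in the product is a ring of five atoms, O1, N8, C5, N9 and C7, with chlorine on C5 and the amine nitrogen on C7.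

Of this reaction's class 33 reactions are computed by us and summarised on a card (the numbers of one class's reactions, counted together); each is, as drawn, a 1,3-dipolar cycloaddition of a nitrile oxide to a nitrile; these reactions all pair a nitrile oxide with a nitrile whose cyano group stands on a saturated carbon or an aromatic ring, a cyanoformate ester, a carbamoyl cyanide, a sulfonyl cyanide, or an N,N-disubstituted cyanamide; in all they have 8 to 11 non-hydrogen atoms. At ωB97M-V/def2-TZVP//B3LYP-D3(BJ)/def2-SVP in the gas phase, all energies are electronic; a barrier counts from the separated molecules. The barriers on the card centre on a median of 10.7 kcal/mol and, for eight of ten, stay between 8.6 kcal/mol and 14.1 kcal/mol. With each member left out in turn, the median of the others misses its barrier by 1.8 kcal/mol on the mean and comes within two kcal/mol for 61% of them. Estimated from the other members alone, this reaction's barrier is 10.8 kcal/mol. Calculated, this reaction's barrier is 8.8 kcal/mol. Held against the range that eight in ten of the card's barriers fill, this barrier lies inside it. The estimate is 2.0 kcal/mol too high; this miss is about as large as the card's mean error, 1.8 kcal/mol. At the saddle point, the card has C5-N9 between 1.97 Å and 2.09 Å in eight of ten reactions and estimates 2.03 Å; calculated: 2.05 Å; the card has O1-C7 between 2.19 Å and 2.51 Å in eight of ten reactions and estimates 2.27 Å; calculated: 2.49 Å.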